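The forecaster thought at once of a four-membered lactam ring coming apart into two pieces. That is what the drawing shows. The reactant `C[CH:4]1[NH:6][C:2](=O)[C:3]1(C)N` is a ring of four atoms: C4, N6, C2 and C3. C4 carries a methyl group and a hydrogen. C3 carries a methyl group and an amino group. C2 is the carbonyl carbon, and N6 sits between C2 and C4. On the product side stand `C/[CH:4]=[C:3](\C)N` and `O=[C:2]=[NH:6]`. Reading one drawing against the other: C3-C2 breaks, C4-N6 breaks, C3-C4 rises to a double bond, and N6-C2 rises to a double bond.

Now the reasoning from structures alone. The forecaster reasoned that an evenly shared four-centre cleavage would be unfavourable, so the two breaking bonds should be stretched to unequal degrees at the saddle point. It reasoned that the amide nitrogen could carry negative charge well and so would let go of C4 readily. The forecaster pictured positive charge gathering at C4 and negative charge spread over the amide unit. It thought that the electrons of the bond from C3 to C2 would go toward C4 to make the new double bond, so that bond should be stretched to a lesser degree. In the forecaster's view the amino lone pair on C3 would give only limited help in this arrangement. For the barrier, the forecaster argued that gas-phase cleavages of such lactams should be costly and that the donor group would sit on the mismatched carbon, which it expected to push the value up further. For the position, the forecaster judged that one bond largely gone and one moderately stretched would average out near the middle.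

The energies are electronic energies at B3LYP-D3/TZVP in the gas phase, each side as the set optimised it, each molecule on its own: the energies and the saddle point come from the RGD1 data set, which assigned the saddle point to this reaction with a trained classifier and reports no path followed from it at a DFT level. Ours are the bond orders (Wiberg, IAO basis) and the IAO charges, at B3LYP-D3(BJ)/def2-SVP on the set's geometries.

Geometry comes before energy in these notes. The optimised saddle point has C3-C2 at 1.80 Å at the transition state. On that carbon-carbon distance: the forecast of 1.75 Å for C3-C2 came out 0.05 Å too short, which counts as a hit. The other ring bond that goes shows up as C4-N6 at 2.25 Å. The forecast of 2.25 Å for C4-N6 came out exactly right, which counts as a hit.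

Bond orders say how much bonding remains at those distances: the bond order of C4-N6 at the transition state, 0.21, is smaller than that of C3-C2, 0.53. The two bonds that pick up double-bond character appear as C3-C4 with a bond order of 1.24 at the transition state and N6-C2 with a bond order of 1.57. Put as shares of the whole change, C3-C2 has made 39% of its change in bond order, and C4-N6 has made 78% of its change in bond order. Averaging over both, the two breaking bonds have made 58% of their change in bond order on average. Where the saddle point sits between the two sides: the blind forecast that the transition state would be central holds: the saddle point is central.

Energies for later reference. Splitting the ring into the two products costs a 4.5 kcal/mol reaction energy. For the back reaction the calculation finds a reverse barrier above the separate products that comes to 40.9 kcal/mol. In the forward direction the data set has a barrier above the reactant that comes to 45.4 kcal/mol. As for the height of that climb, the blind forecast of 55.0 kcal/mol for the barrier came out 9.6 kcal/mol too high.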